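`[CH2:8]=[CH:4][CH:9]=[CH2:3].c1cc(C[CH:6]=[O:1])ccn1`

Both reactions start from the same aldehyde, `[O:1]=[CH:6]Cc1ccncc1`, and both join its carbon C6 and its oxygen O1 to the two ends of a diene. Two bonds form, C8-C6 and C3-O1, and a ring of six atoms closes through O1, C3, C9, C4, C8 and C6. The hydrogen member is drawn as `[CH2:8]=[CH:4][CH:9]=[CH2:3].c1cc(C[CH:6]=[O:1])ccn1>>c1cc(C[C@@H:6]2[CH2:8][CH:4]=[CH:9][CH2:3][O:1]2)ccn1`. In the nitro member the diene is `C=C/C=C/[N+](=O)[O-]`, and the aldehyde stays as it was.

The one change is a nitro group in place of a hydrogen on C3. That atom is itself a reacting atom: it gains the new bond to O1. What is open can be put as questions. How high is the barrier in each member? Does the group on C3 touch the bond that forms at its own carbon, the bond at the other end of the diene, or both? What charge sits on C3? Where does each reaction end?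

The barrier comes first. Unless something else is named, an energy here is an electronic energy at ωB97M-V/def2-TZVP on geometries from B3LYP-D3(BJ)/def2-SVP in the gas phase and a barrier is counted from the separated molecules. For this pair, going from the hydrogen member to the nitro member raises the barrier in electronic energy above the separated molecules at ωB97M-V/def2-TZVP//B3LYP-D3(BJ)/def2-SVP in the gas phase by 1.7 kcal/mol, from 24.4 kcal/mol to 26.1 kcal/mol.

Now the transition states of the two members. The bond orders are of Wiberg's kind, in the IAO basis and the charges are IAO charges, at B3LYP-D3(BJ)/def2-SVP. The place to look at is the atom that carries the change, C3. The charge on C3 at the transition state of the nitro member, 0.05 e, is more positive than that at the transition state of the hydrogen member, -0.12 e.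

The new bonds themselves come next: C3-O1 at the substituted carbon, then C8-C6. How far has each come in each member, and what charge sits on C8, C6 and O1? The two members are about the same in the share of its change in bond order that C8-C6 has made, the share of its change in bond order that C3-O1 has made, the charge on C8, the charge on C6 and the charge on O1, all at the transition state. On the place of the saddle point along the path, the transition state is central in both members.

The hydrogen member ends in `[CH:9]1=[CH:4][CH2:8][C@@H:6](Cc2ccncc2)[O:1][CH2:3]1`, the nitro member in `O=[N+]([O-])[C@H:3]1[CH:9]=[CH:4][CH2:8][C@H:6](Cc2ccncc2)[O:1]1`. In each, C4-C9 rises to a double bond, while C8-C4, C9-C3 and C6-O1 each drop to a single bond. Turning to the energy of these two end points, the reaction energy in electronic energy between the separate, relaxed molecules of the two sides at ωB97M-V/def2-TZVP//B3LYP-D3(BJ)/def2-SVP in the gas phase for the nitro member, -33.2 kcal/mol, is lower than that for the hydrogen member, -29.0 kcal/mol.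

One other pair of barriers remains, and how far the effect hangs on the method is for the reader to judge from the two: the barrier in electronic energy above the separated molecules at B3LYP-D3(BJ)/def2-SVP in the gas phase for the hydrogen member, 18.5 kcal/mol, is lower than that for the nitro member, 20.3 kcal/mol.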